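`CS[c:4]1o[cH:8][cH:1][cH:2]1.C1CC1[CH:5]=[O:9]`

Two bonds have to be made: C8-C5 forms between the furan carbon C8 and the aldehyde carbon C5, and C4-O9 forms between the furan carbon C4 and the aldehyde oxygen O9. Nothing is cut outright in this step. C8-C1 drops to a single bond, C2-C4 drops to a single bond, C5-O9 drops to a single bond, and C1-C2 rises to a double bond.

The furan is `CS[c:4]1o[cH:8][cH:1][cH:2]1`, a five-membered ring of four carbons and one oxygen. Going round from the ring oxygen, the atoms are C8, C1, C2 and C4. C4 and C8 are the two carbons bonded to that oxygen. C4 carries a methylsulfanyl group, while C8, C1 and C2 each carry one hydrogen. The other molecule is `C1CC1[CH:5]=[O:9]`, an aldehyde. Its carbon C5 is double-bonded to O9 and carries one hydrogen and a cyclopropane ring. The step runs by the exo approach, and at the transition state the reacting atoms form a ring of six atoms.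

The product is the bridged bicycle `CS[C@:4]12O[C@H:8]([CH:1]=[CH:2]1)[C@@H:5](C1CC1)[O:9]2`. C4 and C8 are its bridgeheads, and three bridges link them: the old furan oxygen on its own, the pair C1 and C2, and the pair C5 and O9. The drawing holds a six-membered ring through C4, C2, C1, C8, C5 and O9. The methylsulfanyl group stays on C4, which now also bears two oxygens and C2. The cyclopropane ring stays on C5, which now sits between C8 and O9 and keeps its hydrogen. C8 keeps its hydrogen as well, and the one carbon-carbon double bond of the product lies between C1 and C2.

As drawn, this reaction is a hetero-Diels-Alder reaction of a diene with a heterodienophile; a card of that class is counted over 32 such reactions that we have computed ourselves, each with a path that joins its two ends; all of them are computed here along the path that takes the exo approach, and pair a furan with an aliphatic aldehyde. The level is ωB97M-V/def2-TZVP//B3LYP-D3(BJ)/def2-SVP in the gas phase, the energies are electronic, and a barrier counts from the separated molecules. From 15.7 kcal/mol to 29.3 kcal/mol run the middle eight tenths of the card's barriers; the median of all is 26.4 kcal/mol. With each member left out in turn, the median of the others misses its barrier by 4.7 kcal/mol on the mean and comes within two kcal/mol for 38% of them. Made without this reaction, the estimate is 26.5 kcal/mol. Its calculated barrier is 24.3 kcal/mol. Against the card's middle eight tenths this barrier lies inside the span. At 2.2 kcal/mol too high, the estimate's miss is smaller than the card's mean error of 4.7 kcal/mol. At the saddle point, C8-C5: between 1.82 Å and 1.96 Å in eight of ten of the card's reactions, 1.87 Å by the card's estimate, 1.78 Å in the calculation; C4-O9: between 1.90 Å and 2.10 Å in eight of ten of the card's reactions, 2.01 Å by the card's estimate, 2.08 Å in the calculation. Judged by how far the bond changes have come, the transition state is central.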